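Student: When somebody quotes "the barrier" for azide displacing bromide from bromoacetone, which number is meant?

Tutor: Look at the drawn structures before any number. The partners are `[N-:4]=[N+:9]=[N-:1]` and `CC(=O)[CH2:2][Br:8]`. C2 is a methylene carbon that carries Br8, and its other neighbour is the carbonyl carbon of an acetyl group. N4 is a terminal nitrogen of the azide ion and bears a formal negative charge. In the step N4-C2 forms and C2-Br8 breaks, which leaves `CC(=O)CN=[N+]=[N-]` and `[Br-]`. There is one saddle point to talk about. How high does it lie, in which kind of energy, and counted from where?

A convention has to come before any answer: the level is ωB97M-V/def2-TZVP//B3LYP-D3(BJ)/ma-def2-SVP (with p functions on hydrogen) in a conductor-like polarizable continuum model of acetonitrile and the energies are given in electronic energy, unless something else is named; a barrier is counted from the separated molecules; the geometries were optimised in that medium too. With that fixed, the calculation gives a barrier in electronic energy above the separated molecules at ωB97M-V/def2-TZVP//B3LYP-D3(BJ)/ma-def2-SVP (with p functions on hydrogen) in a conductor-like polarizable continuum model of acetonitrile that comes to 9.0 kcal/mol.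

Now walk through the kinds of energy, one at a time. For the vibrational ground level, going from electronic energy to electronic energy with zero-point energy at B3LYP-D3(BJ)/ma-def2-SVP (with p functions on hydrogen) in a conductor-like polarizable continuum model of acetonitrile moves the barrier, counted from the separated molecules, by 0.2 kcal/mol, which counts as about the same. For the thermal step after it, going from electronic energy to enthalpy at B3LYP-D3(BJ)/ma-def2-SVP (with p functions on hydrogen) in a conductor-like polarizable continuum model of acetonitrile moves the barrier, counted from the separated molecules, by 0.1 kcal/mol, which counts as about the same. The next kind behaves differently: going from electronic energy to free energy (harmonic, 1 atm) at B3LYP-D3(BJ)/ma-def2-SVP (with p functions on hydrogen) in a conductor-like polarizable continuum model of acetonitrile raises the barrier, counted from the separated molecules, by 9.3 kcal/mol. What happens when the softest vibrations are handled another way? In the treatment after Grimme, the entropy of every vibration is placed between that of a harmonic oscillator and that of a free rotor, closer to the rotor the softer the vibration is, while zero-point energy and enthalpy stay harmonic. With it, going from electronic energy to free energy (low modes after Grimme, 1 atm) at B3LYP-D3(BJ)/ma-def2-SVP (with p functions on hydrogen) in a conductor-like polarizable continuum model of acetonitrile raises the barrier, counted from the separated molecules, by 9.9 kcal/mol. The standard state is the remaining choice within free energy, and here the computed result is a barrier in free energy (harmonic, 1 M) above the separated molecules at ωB97M-V/def2-TZVP//B3LYP-D3(BJ)/ma-def2-SVP (with p functions on hydrogen) in a conductor-like polarizable continuum model of acetonitrile that comes to 16.4 kcal/mol.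

The other question was the starting point of the count. What does the climb come to when a second starting point is taken? The same saddle point then has a barrier in electronic energy above the complex of the two partners at ωB97M-V/def2-TZVP//B3LYP-D3(BJ)/ma-def2-SVP (with p functions on hydrogen) in a conductor-like polarizable continuum model of acetonitrile that comes to 12.5 kcal/mol. How far apart do the two zeros lie at the level of the geometries? There, counted from the complex of the two partners the barrier in electronic energy at B3LYP-D3(BJ)/ma-def2-SVP (with p functions on hydrogen) in a conductor-like polarizable continuum model of acetonitrile is 3.2 kcal/mol higher than counted from the separated molecules. One caution: in a basis of this size each partner borrows the other's basis functions once the two are close, which lowers the complex and the transition state by a few kcal/mol against the separated molecules (basis-set superposition).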